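Two bonds have to be made in `O=[N+]([O-])c1cccc([N:6]=[N+:3]=[N-:7])c1.N#CC[CH:5]=[CH2:1]>>N#CC[C@H:5]1[N:6](c2cccc([N+](=O)[O-])c2)[N:3]=[N:7][CH2:1]1`: N6-C5 and N7-C1. Of the bonds already there, C5-C1 drops to a single bond and N6-N3 drops to a single bond. As drawn, from left to right, this step is a 1,3-dipolar cycloaddition of an azide to an alkene.

What do the partners bring into the product? N6 carries the benzene ring with its nitro group, C5 carries the cyanomethyl arm, and C1 is the methylene end of the alkene. In the product, C5, N6, N3, N7 and C1 stand in a five-membered ring.

Where does the geometry come from? The saddle point was located by optimisation at B3LYP-D3(BJ)/def2-SVP, and the minima on both sides were optimised there too; every other level below is a single point on those geometries. At the saddle point the reacting atoms form a ring of five atoms.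

How high is that saddle point above the two separate molecules, and how far does the number differ from level to level? Here the level is B3LYP-D3(BJ)/def2-SVP in the gas phase, energies are told in electronic energy and a barrier is measured from the separated molecules, save where something else is named. For the climb, the calculation arrives at an 11.3 kcal/mol barrier in electronic energy above the separated molecules at B3LYP-D3(BJ)/def2-SVP in the gas phase. The step from the two reactants to the product carries a reaction energy of -28.9 kcal/mol in electronic energy between the separate, relaxed molecules of the two sides at B3LYP-D3(BJ)/def2-SVP in the gas phase.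

Which barrier comes from PBE0-D3(BJ)/def2-SVP, a second functional on the same basis set? On those geometries the calculation gives an 11.3 kcal/mol barrier in electronic energy above the separated molecules at PBE0-D3(BJ)/def2-SVP//B3LYP-D3(BJ)/def2-SVP in the gas phase. Between the two sides of the step stands a reaction energy of -36.6 kcal/mol in electronic energy between the separate, relaxed molecules of the two sides at PBE0-D3(BJ)/def2-SVP//B3LYP-D3(BJ)/def2-SVP in the gas phase. From B3LYP-D3(BJ)/def2-SVP to PBE0-D3(BJ)/def2-SVP//B3LYP-D3(BJ)/def2-SVP the barrier, counted from the separated molecules, moves by 0.0 kcal/mol: the two values count as about the same; both barriers are in electronic energy in the gas phase.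

Now a third functional, taken in two basis sets. What does M06-2X/6-31G(d) give for this saddle point? On the same geometries the answer is a 14.5 kcal/mol barrier in electronic energy above the separated molecules at M06-2X/6-31G(d)//B3LYP-D3(BJ)/def2-SVP in the gas phase. Its counterpart for the whole step is a reaction energy of -35.8 kcal/mol in electronic energy between the separate, relaxed molecules of the two sides at M06-2X/6-31G(d)//B3LYP-D3(BJ)/def2-SVP in the gas phase. From B3LYP-D3(BJ)/def2-SVP to M06-2X/6-31G(d)//B3LYP-D3(BJ)/def2-SVP the barrier, counted from the separated molecules, rises by 3.2 kcal/mol; both barriers are in electronic energy in the gas phase.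

And with the basis set of M06-2X/6-311+G(d,p)? The saddle point now carries a 16.2 kcal/mol barrier in electronic energy above the separated molecules at M06-2X/6-311+G(d,p)//B3LYP-D3(BJ)/def2-SVP in the gas phase. The whole step comes out with a reaction energy of -32.0 kcal/mol in electronic energy between the separate, relaxed molecules of the two sides at M06-2X/6-311+G(d,p)//B3LYP-D3(BJ)/def2-SVP in the gas phase. From B3LYP-D3(BJ)/def2-SVP to M06-2X/6-311+G(d,p)//B3LYP-D3(BJ)/def2-SVP the barrier, counted from the separated molecules, rises by 4.9 kcal/mol; both barriers are in electronic energy in the gas phase.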